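Which bonds have to be made, and which broken, between the labelled atoms of `CC(=O)/[CH:8]=[N+:9](/C)[O-:3].c1cc([C:4]#[CH:2])ccn1>>CC(=O)[C@@H:8]1[N:9](C)[O:3][CH:2]=[C:4]1c1ccncc1`?

The step drawn here, read from left to right, is a 1,3-dipolar cycloaddition of a nitrone to an alkyne.

Two bonds form. C8-C4 joins the carbon of the nitrone to one carbon of the alkyne, and O3-C2 joins the oxygen of the nitrone to the other alkyne carbon. No pair of bonded atoms comes apart as drawn. What goes is multiple bonding: C8-N9 drops to a single bond, and C4-C2 drops from a triple to a double bond.

What are the two molecules on the left? In the nitrone, C8 carries a hydrogen and an acetyl group, and N9 carries a methyl group and the formal positive charge. The formal negative charge stands on O3. In the alkyne, the end carbon C2 carries a hydrogen, and C4 carries a pyridine ring, joined through the ring carbon opposite the ring nitrogen.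

What is the molecule on the right? It is one neutral compound with a new five-membered ring, which runs from C8 through N9, O3, C2 and C4 back to C8. Neither N9 nor O3 bears a formal charge in it: N9 has three single bonds and O3 has two.

What stands at the carbons of the new ring? C8 has four different neighbours, namely a hydrogen, the acetyl carbon, N9 and C4, and it is drawn as a stereocentre of one configuration. The double bond C4-C2 has O3 at its C2 end and the pyridine ring at its C4 end.

Electronic energies in the gas phase are used throughout; by reaction energy is meant the difference between the separate, relaxed molecules of the two sides; the geometries come from B3LYP-D3(BJ)/def2-SVP and stay the same at both levels. This step's reaction energy reads -49.3 kcal/mol at B3LYP-D3(BJ)/def2-SVP and -41.7 kcal/mol at B3LYP-D3(BJ)/def2-TZVP; the shift is +7.6 kcal/mol. Within the class, over 416 counted steps, shifts run from +6.4 kcal/mol to +8.9 kcal/mol in eight cases of ten, with a median of +7.6 kcal/mol; among those counted, this step lies inside that span. As to a further step of the class, add 7.6 kcal/mol to the value at B3LYP-D3(BJ)/def2-SVP, and the result estimates its reaction energy at B3LYP-D3(BJ)/def2-TZVP, with a margin of 1.3 kcal/mol, that span's farthest reach from its median; such a margin covers the move from one level to the other and says nothing of the error left at the second. Worked on this step, -49.3 kcal/mol plus 7.6 kcal/mol makes -41.7 kcal/mol: the value at B3LYP-D3(BJ)/def2-TZVP, to the tenth.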